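Frontier orbitals first, as a way into this step. As drawn: `FC(F)CC[C:8](CCC(F)F)=[O+:6][O-:3].[NH3:2]>>FC(F)CC[C:8](CCC(F)F)([O:6][OH:3])[NH2:2]`. As drawn, from left to right, this step is an addition of an N-H bond across a carbonyl oxide. Partner A is `[O-:3][O+:6]=[C:8](CCC(F)F)CCC(F)F`, which bears O3, O6 and C8, and partner B is `[NH3:2]`, which bears N2 and H2. Partner A has the HOMO of partner A at -6.4 eV at B3LYP-D3(BJ)/def2-SVP and the LUMO of partner A at -2.0 eV at B3LYP-D3(BJ)/def2-SVP. Partner B has the HOMO of partner B at -6.9 eV at B3LYP-D3(BJ)/def2-SVP and the LUMO of partner B at 1.4 eV at B3LYP-D3(BJ)/def2-SVP. Which filled orbital faces which empty one across the smaller gap? The gap from the HOMO of partner A to the LUMO of partner B at B3LYP-D3(BJ)/def2-SVP, 7.8 eV, is larger than the gap from the HOMO of partner B to the LUMO of partner A at B3LYP-D3(BJ)/def2-SVP, 4.9 eV.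

Now the drawing itself. C8 carries two identical chains, each made of two methylene groups capped by a difluoromethyl group, and it is double-bonded to O6. O6 bears the positive formal charge and is joined to O3, which bears the negative one. N2 carries three hydrogens, and H2 is the one that moves. Two bonds form, C8-N2 and O3-H2, and one breaks, N2-H2. C8-O6 drops to a single bond. In the product, C8 holds N2 and O6, and O3 holds the former H2.

Open questions for the saddle point: does N2 reach C8 while H2 still sits on N2? Does anything stand between the two ends of the path? And how much charge crosses between the partners?

Bond orders are Wiberg bond orders in the IAO basis and charges are IAO charges, at B3LYP-D3(BJ)/def2-SVP. On the charge question, partner B has given up 0.24 e of charge at the transition state. N2 goes in with -0.72 e on N2 at the reactant end of the path and arrives with -0.56 e on N2 at the transition state.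

The optimised structure has C8-N2 at 1.99 Å and O3-H2 at 1.81 Å and N2-H2 at 1.06 Å. How far has each bond come? C8-N2 has made 40% of its change in bond order, O3-H2 has made 12% of its change in bond order, and N2-H2 has made 13% of its change in bond order. Along the path O3-H2 lags behind C8-N2. Along the path O3-H2 and N2-H2 change together. In the calculation, the path runs in one stage, and the transition state is early.

Time for energies. The level is ωB97M-V/def2-TZVP//B3LYP-D3(BJ)/def2-SVP in the gas phase, the energies are given in free energy (low modes after Grimme, 1 atm) and a barrier is counted from the separated molecules, unless something else is named. What does it cost to bend each partner into place? The electronic distortion energy of partner A at B3LYP-D3(BJ)/def2-SVP in the gas phase, 16.4 kcal/mol, is larger than that of partner B, 1.9 kcal/mol. Once bent, the two partners meet with an electronic interaction energy of -24.4 kcal/mol between the two distorted partners at the transition state at B3LYP-D3(BJ)/def2-SVP in the gas phase.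

How high is the climb from the separated partners? The calculation gives a 10.4 kcal/mol barrier at ωB97M-V/def2-TZVP//B3LYP-D3(BJ)/def2-SVP in the gas phase, in free energy (low modes after Grimme, 1 atm), above the separated molecules. And where does the step end? The path closes at `NC(CCC(F)F)(CCC(F)F)OO`, with a reaction energy of -29.2 kcal/mol at ωB97M-V/def2-TZVP//B3LYP-D3(BJ)/def2-SVP in the gas phase, in free energy (low modes after Grimme, 1 atm), between the separate, relaxed molecules of the two sides.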